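`C[B@H-:3](c1cccc([N+](=O)[O-])c1)[N+:7](C)=[CH2:5]`

How high is the barrier in this step, and where along the path does its transition state lie?

Let us begin with what the drawing tells us, atom by atom. Boron B3 carries four groups: a methyl group, a phenyl ring with a nitro group in the meta position, the hydrogen H3, and the nitrogen N7. The drawing gives B3 a formal negative charge. N7 carries B3, a methyl group of its own and the methylene end C5, joined to it by a double bond, and N7 bears the formal positive charge. So B3 and C5 are both neighbours of N7. Here is the whole step, with labels on the reacting atoms: `C[B@H-:3](c1cccc([N+](=O)[O-])c1)[N+:7](C)=[CH2:5]>>C[B:3](c1cccc([N+](=O)[O-])c1)[N:7](C)[CH3:5]`.

As drawn, from left to right, this step is a hydride shift from boron to carbon in the Lewis adduct of a borane and an imine. The step starts from the Lewis adduct of the borane and the imine, and the B-N bond stays; the saddle point and the path are computed here for that adduct alone, in the gas phase.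

Now read the two sides of the arrow against each other. H3-C5 forms and B3-H3 breaks. C5-N7 drops to a single bond, and C5 has become a methyl group on N7, which now carries two methyl groups and B3. Boron on the right has three bonds, to its methyl group, to the ring and to N7, and both formal charges are gone.

To answer you, two conventions come in. For every energy below, the level is B3LYP-D3(BJ)/def2-SVP in the gas phase, the energies are given in electronic energy and a barrier is counted from the minimum at the reactant end of the path, unless something else is named. For the bonds, the bond orders are of Wiberg's kind, in the IAO basis and the charges are IAO charges.

Where does the transition state lie? 23% of the stretch of the path in which the bonds change lies before the transition state.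

Keep your eye on B3-H3 and H3-C5 at that spot. 23% of the way along the stretch of the path in which the bonds change, the electronic energy at B3LYP-D3(BJ)/def2-SVP in the gas phase lies 30.6 kcal/mol above the minimum at the reactant end of the path; H3-C5 measures 1.88 Å (bond order 0.12), B3-H3 measures 1.27 Å (0.75).

How high is the barrier? The calculation finds a barrier that comes to 30.6 kcal/mol in electronic energy above the minimum at the reactant end of the path at B3LYP-D3(BJ)/def2-SVP in the gas phase. Beside it stands a barrier that comes to 29.9 kcal/mol in electronic energy above the minimum at the reactant end of the path at ωB97M-V/def2-TZVP//B3LYP-D3(BJ)/def2-SVP in the gas phase.

Is this transition state early or late? At the transition state the two forming and breaking bonds stand, on average, at 16% of their change in bond order; under 40% counts as early and over 60% as late, so it is early; the per cent of the stretch measures something else, the place on the way. The path has a single stage.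

Now turn to B3, H3 and C5 once more. 94% of the way along the stretch of the path in which the bonds change, the electronic energy at B3LYP-D3(BJ)/def2-SVP in the gas phase lies 4.0 kcal/mol above the minimum at the reactant end of the path; H3-C5 measures 1.12 Å (bond order 0.88), B3-H3 measures 1.97 Å (0.05).

From the point at 94% of that stretch the energy has 35.4 kcal/mol yet to fall to the minimum at the product end of the path. The step carries a -31.4 kcal/mol reaction energy in electronic energy between the minima at the two ends of the path at B3LYP-D3(BJ)/def2-SVP in the gas phase.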